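How high is the barrier for this ketone reduction on iridium? Let us put the step on the board: `O=S(=O)([C@H]1CCCC[C:7]1=[O:1])[NH:8]c1cccc(C(F)(F)F)c1.[IrH+:5]<-1<-2<-3<-4<-5([O:3]CC[NH:6]1C)<-[cH]1[cH]5[cH]4[cH-]2[cH]13>>O=S(=O)([C@H]1CCCC[C@@H:7]1[OH:1])[NH:8]c1cccc(C(F)(F)F)c1.[Ir+:5]1<-2<-3<-4<-5([O:3]CC[N:6]1C)<-[cH]1[cH-]5[cH]4[cH]2[cH]31`. An arrow in the drawing shows a ligand atom that lends electrons to the metal, and neighbouring carbons with arrows are held side-on as one unit. Energies and geometries come from OrbMol v2, which is a neural network potential. On Ir5 we read H5, and O3 and N6 joined through two carbons, with a methyl group and H6 on N6. The ligands of Ir5 at the start include cyclopentadienyl and an amino alkoxide. The whole is neutral, as the charges drawn on the metal and on its ring cancel. The partner is a cyclohexanone with its carbonyl at C7 and O1, and the ring carbon beside C7 carries a sulfonyl group, whose sulfur holds a nitrogen bearing H8 and a phenyl ring with a trifluoromethyl group. At the start and at the end the two drawn molecules form a single complex. As drawn, the step is a transfer of two hydrogens, one from iridium and one from nitrogen, to a carbonyl group. As drawn, C7-H5 and O1-H6 form while Ir5-H5 and N6-H6 break.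

The forecaster had the structures, the type of step, the method and a remark on the start, but no number. The forecaster took the step as one concerted outer-sphere transfer, with the ketone kept off the metal and the hydride leading the proton. It judged the metal electron-rich, given the cyclopentadienyl ring and the anionic alkoxide O3, and H5 strongly hydridic, while the sulfonyl group beside C7 made the carbonyl more electrophilic. N6, with its methyl group, seemed a weak acid, yet O1 was thought to pull on H6 as it gained charge. The forecaster cast H8 as a spectator whose hydrogen bond to O3 or O1 would stabilise start and saddle point alike, leaving the barrier little changed. From a complex already assembled, the forecaster therefore looked for a modest barrier, and the polarised ketone pointed to an early saddle point, with the hydride still far from C7 and only a little stretched away from Ir5. The forecaster weighed the new carbon-hydrogen and oxygen-hydrogen bonds against the lost carbonyl pi bond and the unsaturated metal left behind. Pi donation from the amide and alkoxide, with a hydrogen bond from the new alcohol to the basic amide nitrogen, offset part of that cost, and the forecaster settled on a slightly uphill step.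

Now we take the calculation. OrbMol v2 approximates ωB97M-V/def2-TZVPD; a small network trained at that level on like steps corrected the electronic energies. Zero-point energy is missing from the electronic energies, while a hydrogen moves in this step. The scale is gas-phase electronic energy, from the first minimum. We read an activation barrier of 18.0 kcal/mol. Just one starting conformer and arrangement of the partners was followed. The step ends 3.2 kcal/mol above its start, and the profile gives 14.8 kcal/mol for the reverse step. The forecast of 9.0 kcal/mol for the barrier was 9.0 kcal/mol too low. On end minus start the forecaster named 3.0 kcal/mol, which is 0.2 kcal/mol too low.

We follow the hydride first. In the first minimum Ir5-H5 is 1.57 Å, at the saddle point 1.92 Å. For Ir5-H5 in the transition structure the guess was 1.71 Å, 0.21 Å too short. At the saddle point C7-H5 is 1.20 Å, in the second minimum 1.09 Å. The guess for C7-H5 at the saddle, 1.60 Å, was 0.40 Å too long. The angle Ir5-H5-C7 measures 147° in the transition state. At the saddle point the hydride lies nearer to carbon than to the metal but still bridges both, and the proton is on the move. Then we follow the proton. In the first minimum N6-H6 is 1.02 Å, at the transition state 1.18 Å, and the angle N6-H6-O1 measures 168° at the transition state. O1-H6 is 0.97 Å in the second minimum. The saddle-point length of O1-H6 is left out, as the method fixes it less well. On the board we add the remaining distances. In the first minimum O1-C7 is 1.21 Å, at the transition state 1.33 Å, in the second minimum 1.42 Å. Ir5-N6 reads 2.08 Å in the transition structure, against 2.13 Å in the first minimum and 1.93 Å in the second minimum. At the transition state Ir5-O3 is 2.01 Å; it is 2.08 Å in the first minimum and 1.99 Å in the second minimum. The distance H8···O3 is 1.7 Å in the first minimum, 1.9 Å in the transition structure and 1.9 Å in the second minimum.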